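`COC[C:8](=[O:5])[CH2:9][Si:1](C)(C)C>>COC[C:8]([O:5][Si:1](C)(C)C)=[CH2:9]`

`C[Si:1](C)(C)[CH2:9][C:8](C1CC1)=[O:5]>>C[Si:1](C)(C)[O:5][C:8](C1CC1)=[CH2:9]`

Read from left to right, both reactions drawn here are of one class: each is a 1,3-shift of a silyl group from carbon to oxygen.

The two structures differ in one group, the one on C8: a methoxymethyl group in the methoxymethyl member, a cyclopropyl group in the cyclopropyl member. Each reactant is a ketone, with the carbonyl carbon C8 double-bonded to O5. C8 also bears the methylene carbon C9, and C9 carries a trimethylsilyl group through Si1. In both members, Si1-O5 forms and Si1-C9 breaks, so the silicon passes from carbon to oxygen with its three methyl groups in place. C8-O5 drops to a single bond, and C9-C8 rises to a double bond. C8 is an end of neither the bond that forms nor the bond that breaks. It is bonded directly to O5 and to C9, the two atoms that exchange the silicon, so the varied group sits next to both of them and is bonded to neither. In the methoxymethyl group, a methylene attached to C8 carries an ether oxygen, which bears a methyl group. The cyclopropyl group is a three-membered carbon ring joined through one of its carbons. No bond within either group forms or breaks. The products are silyl enol ethers: O5 carries the trimethylsilyl group, and C9 is a terminal methylene double-bonded to C8.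

The energies at both levels rest on the geometries optimised at B3LYP-D3(BJ)/def2-SVP; the kind of energy and the medium stay the same throughout: electronic energy, in the gas phase; no lower barrier is named where the two lie within 1.0 kcal/mol; a barrier means, for both members, the height above the reactant at its lowest located minimum.

At B3LYP/def2-SVP the calculation gives 35.2 kcal/mol for the methoxymethyl member and 33.8 kcal/mol for the cyclopropyl member, a gap of 1.4 kcal/mol with the cyclopropyl member as the lower.

The barriers at B3LYP-D3(BJ)/def2-SVP are 35.8 kcal/mol for the methoxymethyl member and 34.1 kcal/mol for the cyclopropyl member; the cyclopropyl member's is the lower by 1.7 kcal/mol.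

From B3LYP/def2-SVP to B3LYP-D3(BJ)/def2-SVP the methoxymethyl member's barrier moves by +0.6 kcal/mol and the cyclopropyl member's by +0.3 kcal/mol; with its sign, as the cyclopropyl member's barrier less the methoxymethyl member's, the gap reads -1.4 kcal/mol and then -1.7 kcal/mol: a move of 0.3 kcal/mol.

Among 196 counted pairs that 185 reactions of the class form, a gap moves by 0.5 kcal/mol in the median where a barrier moves by 0.7 kcal/mol (sizes alone), and by 1.2 kcal/mol or less in eight pairs of ten; among the 139 pairs with a called gap at B3LYP/def2-SVP the order is the same at B3LYP-D3(BJ)/def2-SVP for 109, the other way round for 2 and too close to call for 28; the count holds this pair too.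

With a further pair of the class in view, carry the gap over from B3LYP/def2-SVP to B3LYP-D3(BJ)/def2-SVP unchanged and allow 1.2 kcal/mol, which covers eight cases of ten; a barrier by itself moves by 0.7 kcal/mol in the median, more than a gap (0.5 kcal/mol) but less than twice as far; none of these numbers says how accurate either level is.

For this pair the gap's move is 0.3 kcal/mol: within the 1.2 kcal/mol of eight in ten; and the order stands: the lower barrier is the cyclopropyl member's at B3LYP/def2-SVP and at B3LYP-D3(BJ)/def2-SVP.

How often such an estimate holds was counted on some computed cases of the class; for further cases it may hold less often.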